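What sits at the reacting atoms? The diazo compound `CC(=O)[CH:6]=[N+:7]=[N-:5]` carries an acetyl group and one hydrogen on C6, and its chain runs on from C6 through N7 to N5, with a formal positive charge on N7 and a formal negative charge on N5. The imine `C[C:2](C)=[N:3]CC#N` carries two methyl groups on C2 and a cyanomethyl group on N3.

What stands on the other side? The product `CC(=O)[C@@H:6]1[N:7]=[N:5][N:3](CC#N)[C:2]1(C)C` is one molecule with a ring of five atoms, in the order C6, N7, N5, N3, C2.

The step drawn here, read from left to right, is a 1,3-dipolar cycloaddition of a diazo compound to an imine.

Which bonds are new, and which are gone? C6-C2 forms and N5-N3 forms. C6-N7 drops to a single bond, and C2-N3 drops to a single bond. No bond drawn on the left is gone entirely from the right.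

What do the reacting atoms carry in the product? C6 keeps its acetyl group and its hydrogen, and it is drawn with a defined configuration. C2 keeps both methyl groups, and N3 keeps the cyanomethyl group. N7 and N5 have no formal charge in the product.

All energies are electronic energies in the gas phase; each reaction energy is taken between the separate, relaxed molecules of the two sides; one set of geometries, optimised at B3LYP-D3(BJ)/def2-SVP, serves both levels. This step's reaction energy reads -15.3 kcal/mol at M06-2X/def2-TZVP and -19.5 kcal/mol at ωB97M-V/def2-TZVP, a shift of -4.2 kcal/mol. Within the class, over 68 counted steps, the shift has its median at -3.7 kcal/mol; -4.2 kcal/mol to -2.9 kcal/mol holds eight of ten; among those counted, this step lies at the lower end of that span. For a further step in this class, take 3.7 kcal/mol off the value at M06-2X/def2-TZVP, and the result estimates that step's reaction energy at ωB97M-V/def2-TZVP, usually to within 0.8 kcal/mol, as far as that span reaches from the median; what the margin covers is the shift's spread among the counted steps, not the error of either level. Applied to this step, the rule turns -15.3 kcal/mol into -19.0 kcal/mol (less 3.7 kcal/mol); the calculation at ωB97M-V/def2-TZVP has -19.5 kcal/mol; the difference, 0.5 kcal/mol, is inside the margin.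

How often such an estimate holds was counted on some computed cases of the class; for further cases it may hold less often.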